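A: Start with what sits on the two reacting carbons in `Clc1cccc([CH2:1][C:4]Cl)c1>>Clc1cccc(/[CH:1]=[CH:4]/Cl)c1`. C4 carries one chlorine and is bonded to C1, with no third neighbour drawn. C1 carries the aromatic ring, H1 and a second hydrogen. The ring bears a second chlorine, meta to the side chain.

B: So on the left C4 has two neighbours and C1 has four.

A: Right, two and four.

A: The step drawn here, read from left to right, is a 1,2-shift of hydrogen in a singlet carbene.

B: Reading the two drawings side by side, H1 has moved from C1 to C4. H1-C1 breaks, H1-C4 forms, and C1-C4 rises to a double bond. On the right of the drawing, C4 has its chlorine, the former H1 and C1 as neighbours, and C1 has the ring, C4 and the second hydrogen.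

A: The chlorine stays on C4 and the ring stays on C1 in both drawings, and the second hydrogen stays on C1 as well. So the reacting atoms are C1, C4 and H1, and neither carbon-chlorine bond forms or breaks as drawn.

B: Which conventions go with the numbers?

A: Energies are given in electronic energy at B3LYP-D3(BJ)/def2-SVP in the gas phase, unless something else is named, and a barrier is counted from the minimum at the reactant end of the path. By bond order is meant the Wiberg bond order in the IAO basis, by charge the IAO charge. The atom to watch is H1, with its bonds to C1 and C4. In the calculation, 22% into the stretch of the path in which the bonds change, the electronic energy at B3LYP-D3(BJ)/def2-SVP in the gas phase stands at 4.7 kcal/mol above the minimum at the reactant end of the path; H1-C4 is 1.62 Å long (bond order 0.18), H1-C1 is 1.16 Å long (0.72).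

B: Where does the transition state lie?

A: The transition state lies at 50% of the stretch of the path in which the bonds change.

B: How high is the barrier?

A: The climb comes out as an 8.2 kcal/mol barrier in electronic energy above the minimum at the reactant end of the path at B3LYP-D3(BJ)/def2-SVP in the gas phase. Beside it stands an 8.5 kcal/mol barrier in electronic energy above the minimum at the reactant end of the path at ωB97M-V/def2-TZVP//B3LYP-D3(BJ)/def2-SVP in the gas phase.

B: How far have H1-C4 and H1-C1 changed at the transition state?

A: The two forming and breaking bonds have made 43% of their change in bond order at the transition state, on average: by that measure (under 40% early, over 60% late) it is central; where it lies on the way, in per cent of the stretch, is another measure. The path has a single stage.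

B: Back to H1-C4 and H1-C1, then.

A: In the calculation, 77% into the stretch of the path in which the bonds change, the electronic energy at B3LYP-D3(BJ)/def2-SVP in the gas phase stands at 2.0 kcal/mol below the minimum at the reactant end of the path; H1-C4 is 1.19 Å long (bond order 0.75), H1-C1 is 1.54 Å long (0.17). The point at 77% of that stretch is not the path's end: its energy stands 62.8 kcal/mol above the minimum at the product end of the path. For the whole step the calculation gives a -64.8 kcal/mol reaction energy in electronic energy between the minima at the two ends of the path at B3LYP-D3(BJ)/def2-SVP in the gas phase.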